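`CO[C:9]1=[CH:3][C:2](=O)[C@H:8]1OC(C)(C)C`

The reactant is built on a four-membered carbon ring. A methoxy group sits on the alkene carbon C9 and a tert-butoxy group on the saturated carbon C8, the one stereocentre drawn. The ketone carbon C2 lies next to C8 on one side of the ring, and the other alkene carbon, C3, lies next to C2. The reaction as drawn is `CO[C:9]1=[CH:3][C:2](=O)[C@H:8]1OC(C)(C)C>>CO/[C:9]([CH:3]=[C:2]=O)=[CH:8]\OC(C)(C)C`. As drawn, from left to right, this step is an electrocyclic ring opening of a cyclobutenone to a vinylketene. The product is an open chain, with no ring left. C2-C8 breaks, and no bond forms between a new pair of atoms. C2-C3 rises to a double bond. C2 is then the central carbon of a ketene, double-bonded to C3 and to its oxygen. C3-C9 drops to a single bond. C9-C8 rises to a double bond. That alkene carries both oxygen substituents, and the product is drawn with the two cis across it. C8 is an alkene carbon in the product, and the drawn stereocentre is gone. The two reaction energies told here are taken between the reactant and the product, each at its lowest located minimum, as the product side's energy less the reactant side's; energies, geometries and harmonic frequencies alike come from B3LYP-D3(BJ)/def2-SVP, gas phase; throughout this class one molecule becomes another. This step has an electronic reaction energy of 3.6 kcal/mol; with zero-point energy it stands at 1.9 kcal/mol: a correction of -1.7 kcal/mol. Every vibration keeps some energy even at absolute zero, its zero-point energy; the number of molecules stays the same, so no free motion is traded for vibration: the correction comes from vibrations that have grown stiffer or softer. Over all 14,077 computed steps in which one molecule becomes another, whatever their class, none larger than 26 non-hydrogen atoms, the median of the corrections is 0.0 kcal/mol and four in five fall between -0.9 kcal/mol and +1.8 kcal/mol; without a class to go by, the estimate is the electronic reaction energy itself, give or take 1.8 kcal/mol. The 919 steps counted for this class have their median correction at -1.0 kcal/mol, and four in five of the corrections lie between -1.3 kcal/mol and -0.6 kcal/mol; this step's own correction lies under that range. The class's rule gives a further step's reaction energy with zero-point energy as its electronic reaction energy less 1.0 kcal/mol, give or take 0.4 kcal/mol (how far that range reaches from its median); the two margins come from how far the corrections scatter; the error of the level itself is in neither. This step by the coarser rule: 3.6 kcal/mol unchanged, against 1.9 kcal/mol from the calculation, a gap of 1.7 kcal/mol, inside that rule's margin of 1.8 kcal/mol. By the class's rule the estimate is 3.6 kcal/mol less 1.0 kcal/mol, or 2.6 kcal/mol: a gap of 0.7 kcal/mol to the computed 1.9 kcal/mol, outside that rule's margin of 0.4 kcal/mol; on this step the class's rule is the closer of the two.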